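`C[C:9](c1cccc(F)c1)=[CH2:8].C[C:1](=[O:2])[O:10][OH:7]>>C[C@:9]1(c2cccc(F)c2)[CH2:8][O:7]1.C[C:1]([OH:2])=[O:10]`

`C[C:9](c1c(F)c(F)c(F)c(F)c1F)=[CH2:8].C[C:1](=[O:2])[O:10][OH:7]>>C[C@:9]1(c2c(F)c(F)c(F)c(F)c2F)[CH2:8][O:7]1.C[C:1]([OH:2])=[O:10]`

As drawn, from left to right, either reaction is an epoxidation of an alkene by a peracid (the Prilezhaev reaction).

The oxidant is the same in the 3-fluorophenyl member and the pentafluorophenyl member: peracetic acid, in which C1 carries a methyl group and the carbonyl oxygen O2 and is joined through O10 to the terminal hydroxyl oxygen O7, with H7 on O7. The alkene core is also shared: a methylene carbon C8 is double-bonded to C9, and C9 carries a methyl group and an aryl ring. In both reactions three bonds form, C8-O7, C9-O7 and H7-O2, and two break, O7-H7 and O7-O10. C8-C9 drops to a single bond, C1-O2 drops to a single bond, and O10-C1 rises to a double bond. The one group that is changed is the aryl ring, and it stands directly on C9, an atom that gains a bond to O7. In the 3-fluorophenyl member this ring bears one fluorine, at the meta position relative to C9. In the pentafluorophenyl member every ring carbon apart from the one joined to C9 bears a fluorine. Each reaction gives two products. One is an epoxide, a three-membered ring of C8, C9 and O7, which keeps the methyl group and the aryl ring on C9. The other is acetic acid, with the former H7 on O2 and O10 as its carbonyl oxygen.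

The barriers are told in electronic energy, in the gas phase; a gap is called only where it is larger than 1.0 kcal/mol; no structure is optimised anew for either level: the geometries are those of B3LYP-D3(BJ)/def2-SVP; for either member a barrier is the height above the separated molecules.

At M06-2X/def2-TZVP, the 3-fluorophenyl member has a barrier of 26.3 kcal/mol and the pentafluorophenyl member one of 28.7 kcal/mol; the 3-fluorophenyl member's is the lower by 2.4 kcal/mol.

At ωB97M-V/def2-TZVP the barrier is 23.0 kcal/mol for the 3-fluorophenyl member and 24.5 kcal/mol for the pentafluorophenyl member; the gap is 1.5 kcal/mol, and the lower barrier is the 3-fluorophenyl member's.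

The change from M06-2X/def2-TZVP to ωB97M-V/def2-TZVP moves the 3-fluorophenyl member's barrier by -3.3 kcal/mol and the pentafluorophenyl member's by -4.2 kcal/mol; the gap, the pentafluorophenyl member's barrier less the 3-fluorophenyl member's, goes from +2.4 kcal/mol to +1.5 kcal/mol: a move of 0.9 kcal/mol.

With 570 pairs of 412 reactions of this class counted, a gap moves by 0.2 kcal/mol in the median where a barrier moves by 4.1 kcal/mol (sizes alone), and by 0.5 kcal/mol or less in eight pairs of ten; among the 443 pairs with a called gap at M06-2X/def2-TZVP the order is the same at ωB97M-V/def2-TZVP for 422, the other way round for none and too close to call for 21; this pair is one of those counted.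

Should a further pair of this class come up, the estimate of the gap at ωB97M-V/def2-TZVP is the gap at M06-2X/def2-TZVP, to within 0.5 kcal/mol in eight cases of ten; a single barrier is another matter: its median move, 4.1 kcal/mol, is at least twice the gap's, 0.2 kcal/mol; the 0.5 kcal/mol comes from the spread of the gaps' moves and holds nothing of the error of either level.

This pair's own move of the gap, 0.9 kcal/mol, lies beyond the 0.5 kcal/mol of eight in ten; the 3-fluorophenyl member has the lower barrier at M06-2X/def2-TZVP and at ωB97M-V/def2-TZVP alike: the order holds.

How often such an estimate holds was counted on some computed cases of the class; for further cases it may hold less often.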